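`C[C:3](=O)[OH:6].N/[N:7]=[CH:8]/N`

Which bonds have to be made and broken among C3, O6, N7 and C8 in `C[C:3](=O)[OH:6].N/[N:7]=[CH:8]/N>>C[C:3](=O)[N:7](N)[C@H:8](N)[OH:6]`? In this step a carbon-nitrogen bond forms, a carbon-oxygen bond forms, a carbon-oxygen bond breaks and a carbon-nitrogen double bond becomes a single bond; the steps of its class, steps that start from two molecules, taken from a public data set and computed anew, all share this pattern of bonds between the same elements. Membership goes by the changing bonds and by which of them share an atom, not by what else the molecules bear; the largest member has 10 non-hydrogen atoms.

What are the two molecules? The one on the left is acetic acid: C3 is its carboxyl carbon, which bears a methyl group and a carbonyl oxygen, and O6 is its hydroxyl oxygen, bonded to C3. The one on the right is an open chain: C8 bears one hydrogen and an amino group and is double-bonded to N7, and N7 bears a second amino group.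

Which atoms find new partners? C3-N7 forms and O6-C8 forms. C3-O6 breaks, and C8-N7 drops to a single bond. At the saddle point, C3, O6, C8 and N7 form a ring of four atoms.

What is new in the product? The two molecules have become one. C3 now bears N7 in place of O6, and N7 carries the acetyl group, its amino group and C8. C8 now bears the hydroxyl group of O6 beside its hydrogen, its amino group and N7, and it is drawn as a stereocentre.

Both barriers count from the separated molecules, at B3LYP-D3(BJ)/def2-SVP, with geometries and harmonic frequencies of that level, as ideal gases at 298.15 K and 1 atm each; in this class two molecules meet at the saddle point. A free energy of activation holds more than the electronic barrier: the changes in zero-point energy and thermal enthalpy, and the entropy change times minus the temperature. This step's barrier: 35.2 kcal/mol in electronic energy, 50.0 kcal/mol in free energy; the correction is +14.8 kcal/mol. At the saddle point the two partners travel and tumble as one body; the free motion that is lost shows in the entropy term, +14.5 kcal/mol by itself. The class is counted over 65 steps: their median correction is +12.3 kcal/mol, and four in five of them fall between +10.7 kcal/mol and +14.0 kcal/mol; the step told here lies over that range. An estimate for a further step of the class: its electronic barrier and 12.3 kcal/mol on top, give or take 1.7 kcal/mol; at least four counted steps in five bear that out. Here: 35.2 kcal/mol plus 12.3 kcal/mol makes 47.5 kcal/mol, against 50.0 kcal/mol computed: 2.5 kcal/mol apart, outside the margin.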